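The ethyl carbamate, the piperidine ring, the nitrobenzyl group and the dimethylamino group stay the same on both sides of this step, and every bond survives it. Here is the molecule: `[N:7]([CH2:4]c1cccc([N+]([O-])=O)c1)([C:1](=[O:5])[N:2]([CH3:6])C)[CH:3]1CCN(C(=O)OCC)CC1`. The part that moves is C1-N7, the bond joining the urea carbon to the nitrogen that bears the benzyl group and the piperidine ring. What happens here is a turn about the carbon-nitrogen bond in a urea. N7 holds C4, the benzylic methylene, and C3, the ring carbon, while C1 also holds O5 and N2 with its methyl groups. A neural network potential named OrbMol v2 gave coordinates and energies.

Working from the structures, the kind of step and a remark on the starting form, with no number in hand, the forecaster noted that C1 carried both nitrogens, each fully substituted and competing for one carbonyl. It reasoned that the dimethylamino group crowded whatever faced it on the N7 side, leaving the ground state already twisted, N7 slightly pyramidal and the twist cheaper than in an ordinary amide. Loss of conjugation at the saddle, it judged, would be partly repaid by stronger donation from N2 and by relief between the substituents of both nitrogens, which put the barrier well below an amide's. It took the start as the more crowded arrangement, with the branched C3 pushed toward the dimethylamino group, and placed the end somewhat lower, with the slimmer benzyl methylene facing that group instead. The nitroaryl ring, free to swing away or touch the methyl groups favourably, would keep that gap modest. At the saddle it pictured N7 pyramidalizing as its lone pair left the carbonyl system, stretching C1-N7 toward a single bond.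

The zero is the starting form, with gas-phase electronic energy, save where noted. The calculation found a climb of 4.9 kcal/mol in electronic energy to the saddle point and a barrier of 3.9 kcal/mol in free energy (298 K, one atmosphere, Grimme's treatment of low modes). A single initial conformer lies behind the barrier. On the barrier in electronic energy the forecaster named 10.0 kcal/mol, which is 5.1 kcal/mol too high. Only one of the two paths over the top was followed. The step also carries a return barrier of 6.1 kcal/mol in electronic energy. The end lies 1.2 kcal/mol below the start in electronic energy, and the free energy of the step at 298 K comes to -1.8 kcal/mol. For end minus start in electronic energy the forecast was -1.5 kcal/mol, 0.3 kcal/mol too low.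

Now the turn itself, atom by atom. The side of O5 is held by C4 in the starting form and by C3 in the final form. The torsion O5-C1-N7-C3 reads 65° at the top of the barrier, against about 130° in the starting form and about 15° in the final form. The torsion O5-C1-N7-C4 reads -75° at the top of the barrier, against about -15° in the starting form and about -150° in the final form. At the top of the barrier C4 and C3 straddle the carbonyl plane and lean toward O5. The bond under rotation comes next. C1-N7 is 1.39 Å in the starting form, 1.43 Å at the top of the barrier and 1.38 Å in the final form, and the forecast of 1.44 Å for the axis at the transition state turned out 0.01 Å too long. The sum of the three bond angles at N7 moves from 350° through about 345° at the top of the barrier to 358°. The neighbouring urea bond has its own story. C1-N2 turns as well on the way. The departure from flat about C1-N2 runs from about 55° in the starting form to about 0° at the top of the barrier and to about 55° in the final form. C1-N2 stands at 1.36 Å at the top of the barrier, against 1.39 Å in the starting form and 1.40 Å in the final form. OrbMol v2 was fitted to ωB97M-V with def2-TZVPD.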